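`C[C@@H:9](C(F)(F)F)[CH2:7][N+:2](C)(C)[O-:1]>>C[C:9](C(F)(F)F)=[CH2:7].C[N:2](C)[OH:1]`

`CC(=O)N(C)[C@H:9](C)[CH2:7][N+:2](C)(C)[O-:1]>>CC(=O)N(C)[C:9](C)=[CH2:7].C[N:2](C)[OH:1]`

The two reactions drawn here belong to one class: read from left to right, each is a Cope elimination.

The single change between the two structures lies on C9: the trifluoromethyl member carries a trifluoromethyl group there, and the acetyl(methyl)amino member carries an acetyl(methyl)amino group, attached through its nitrogen. Each reactant is an amine oxide. N2 bears two methyl groups, the oxygen O1 and the methylene carbon C7, with a formal positive charge on N2 and a formal negative charge on O1. C7 is joined to C9, and C9 bears a methyl group, the hydrogen H9 and the varied group. In both members the same changes are drawn in one step: H9-O1 forms, H9-C9 breaks and C7-N2 breaks, while C9-C7 rises to a double bond. The varied group thus stands directly on a reacting atom, C9, which loses its bond to H9. Each reaction gives two products. One is dimethylhydroxylamine, the same in both members, in which O1 carries the former H9 and N2 keeps its two methyl groups. The other is an alkene with a methylene end at C7, and its C9 retains the methyl group and the varied group.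

Both members' barriers are counted from the reactant at its lowest located minimum; the kind of energy and the medium stay the same throughout: electronic energy, in the gas phase; both levels use one set of geometries, optimised at B3LYP-D3(BJ)/def2-SVP; which barrier is the lower is said only for gaps over 1.0 kcal/mol. The trifluoromethyl member comes to a barrier of 15.8 kcal/mol at B3LYP-D3(BJ)/def2-SVP, the acetyl(methyl)amino member to one of 19.4 kcal/mol: the two lie 3.6 kcal/mol apart, and the trifluoromethyl member has the lower barrier. At ωB97M-V/def2-TZVP the barrier is 23.5 kcal/mol for the trifluoromethyl member and 28.9 kcal/mol for the acetyl(methyl)amino member; between the two lies a gap of 5.4 kcal/mol, the trifluoromethyl member being the lower. The change from B3LYP-D3(BJ)/def2-SVP to ωB97M-V/def2-TZVP moves the trifluoromethyl member's barrier by +7.7 kcal/mol and the acetyl(methyl)amino member's by +9.5 kcal/mol; the gap, the acetyl(methyl)amino member's barrier less the trifluoromethyl member's, goes from +3.6 kcal/mol to +5.4 kcal/mol: a move of 1.8 kcal/mol. With 64 pairs of 80 reactions of this class counted, barriers move by 9.1 kcal/mol in the median, gaps by 1.9 kcal/mol, each taken without its sign; in eight of ten pairs the gap moves by 2.8 kcal/mol at most; 56 of the pairs have a gap that is called at B3LYP-D3(BJ)/def2-SVP: at ωB97M-V/def2-TZVP the order is kept in 42 of these, turned round in none and too close to call in 14; this pair is among those counted. Where a further pair of the class comes in, the gap at ωB97M-V/def2-TZVP is estimated as the gap at B3LYP-D3(BJ)/def2-SVP, plus or minus 2.8 kcal/mol in eight cases of ten; a single barrier is another matter: its median move, 9.1 kcal/mol, is at least twice the gap's, 1.9 kcal/mol; these numbers leave aside how near either level comes to the truth. The gap of this pair moves by 1.8 kcal/mol, which lies within the 2.8 kcal/mol that covers eight cases of ten; and the order stands: the lower barrier is the trifluoromethyl member's at B3LYP-D3(BJ)/def2-SVP and at ωB97M-V/def2-TZVP.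

How often such an estimate holds was counted on some computed cases of the class; for further cases it may hold less often.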